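The groups on and next to the reacting atoms can be read from the drawn reaction, `CC[CH:4]=[C:8]=O.CC(C)[C:1](C)=[C:5]=O>>CC[C@H:4]1[C:8](=O)[C@:1](C)(C(C)C)[C:5]1=O`: C4 carries an ethyl group and a hydrogen, and C1 carries a methyl group and an isopropyl group. As drawn, from left to right, this step is a [2+2] cycloaddition of two ketenes to a cyclobutane-1,3-dione. One molecule, `CC[CH:4]=[C:8]=O`, is ethylketene. In it, C4 is doubly bonded to C8, and C8 is doubly bonded to an oxygen; beyond these two partners, C8 carries nothing. The other molecule, `C[C:1](=[C:5]=O)C(C)C`, is also a ketene. Here C1 is doubly bonded to C5, and C5 is doubly bonded to an oxygen. C1 holds no hydrogen, whereas C4 holds one. The isopropyl group joins C1 through a carbon bearing two methyl groups and a hydrogen, and the ethyl group joins C4 through a methylene carbon. The pairing of the atoms as drawn is crossed: each substituted ketene carbon bonds to the oxygen-bearing carbon of the other molecule. C4-C5 forms, and C8-C1 forms. C4-C8 drops to a single bond, and C1-C5 drops to a single bond. The carbon-oxygen double bonds at C8 and C5 stand in the drawn product as they stand in the ketenes. New in `CC[C@H:4]1[C:8](=O)[C@:1](C)(C(C)C)[C:5]1=O` is a ring of four carbons, in which the carbonyl carbons C8 and C5 lie opposite each other. C4 now bears the ethyl group and its hydrogen between two ring bonds, and C1 bears the methyl and isopropyl groups between two ring bonds; both are drawn as stereocentres. Geometries from B3LYP-D3(BJ)/def2-SVP; on them electronic energies in the gas phase, barriers from the separated molecules. 22.4 kcal/mol at M06-2X/def2-TZVP, 21.4 kcal/mol at ωB97M-V/def2-TZVP: this step's barrier moves by -1.0 kcal/mol between the two. The 99 steps of its class computed alike show -0.4 kcal/mol in the median for that change, eight of ten between -1.3 kcal/mol and +0.2 kcal/mol: this step lies inside that span. Between M06-2X/def2-TZVP and ωB97M-V/def2-TZVP the class's median move is small, -0.4 kcal/mol: on a next step of this class computed alike it is the allowance that counts: 0.9 kcal/mol around the barrier at M06-2X/def2-TZVP with the median added, as in eight of ten or more of these steps. This step's own sum, 22.0 kcal/mol, misses its barrier at ωB97M-V/def2-TZVP by 0.6 kcal/mol: within the allowance; taken as it is, the barrier at M06-2X/def2-TZVP misses that at ωB97M-V/def2-TZVP by 1.0 kcal/mol; this step is itself among the 99 steps counted.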